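`COC(=O)[c:3]1[n:7][n:4][cH:5][n:8][n:9]1.OC[C:2]#[CH:6]`

Bonds to make: C3-C6 and C5-C2, in `COC(=O)[c:3]1[n:7][n:4][cH:5][n:8][n:9]1.OC[C:2]#[CH:6]>>COC(=O)[C@:3]12[N:7]=[N:4][C@H:5]([N:8]=[N:9]1)[C:2](CO)=[CH:6]2`. As drawn, from left to right, this step is a Diels-Alder reaction of an azine with an alkyne. The azine is a six-membered ring with four nitrogens and two carbons. Round the ring the atoms run C3, N7, N4, C5, N8, N9, and back to C3. C3 carries the methyl ester group and C5 carries a hydrogen. The alkyne is a small alcohol: C6 is the terminal carbon with its hydrogen, and C2 carries the hydroxymethyl group. On the product side C3-C6 and C5-C2 are new, with C3 joined to the ester carbon, N7, N9 and C6, and C5 joined to its hydrogen, N4, N8 and C2. As drawn, no atom loses its link to a neighbour. C3-N7, C3-N9, N4-C5 and N8-C5 each drop to a single bond. N7-N4 and N9-N8 each rise to a double bond. C6-C2 is triple in the alkyne and double in the product. The product is a bicycle with C3 and C5 as bridgeheads, linked by three two-atom bridges: N7 and N4, N9 and N8, C6 and C2. One set of geometries, optimised at B3LYP-D3(BJ)/def2-SVP, serves both levels; the comparison is of electronic energies in the gas phase; a reaction energy is the difference between the separate, relaxed molecules of the two sides. From B3LYP/def2-SVP to B3LYP-D3(BJ)/def2-SVP this step's reaction energy goes from -39.3 kcal/mol to -47.5 kcal/mol: a shift of -8.2 kcal/mol. Within the class, over 182 counted steps, shifts run from -11.0 kcal/mol to -6.9 kcal/mol in eight cases of ten, with a median of -8.8 kcal/mol; this step is among those counted and lies inside that span. With a further step of this class in hand, the estimate of the reaction energy at B3LYP-D3(BJ)/def2-SVP is the value at B3LYP/def2-SVP less 8.8 kcal/mol, give or take 2.2 kcal/mol, that span's farthest reach from its median; the margin is on the shift between the two levels alone, not on how accurate either level is. On this step: -39.3 kcal/mol less 8.8 kcal/mol gives -48.1 kcal/mol; the calculation at B3LYP-D3(BJ)/def2-SVP has -47.5 kcal/mol, 0.6 kcal/mol away, inside the margin; the rule aside, 8.2 kcal/mol separates the value at B3LYP/def2-SVP from the value at B3LYP-D3(BJ)/def2-SVP.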